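Look at what sits around the reacting atoms in this reaction: `C[C:6](=O)[O:8][C:3]1(C)N[CH:7]1C>>C[C:6](=O)[CH:7](C)N[C:3](C)=[O:8]`. Sorted by what happens to the bonds, this step stands with steps that start from one molecule, from two public data sets, recomputed at one level, in which likewise a carbon-carbon bond forms, a carbon-carbon bond breaks, a carbon-oxygen bond breaks and a carbon-oxygen single bond becomes a double bond. For the class it counts which bonds change and which of them share an atom, nothing else in the molecule; no member has more than 10 non-hydrogen atoms.

Start with C3, and you will see that it carries four things: a methyl group, a nitrogen, C7 and the oxygen O8. What ring is that? C3, the nitrogen and C7 close a three-membered ring. C7 is the other ring carbon, and it bears a methyl group and a hydrogen. O8 is a single-bonded ester oxygen, linking C3 to C6. C6 bears a methyl group and a doubly bonded oxygen of its own, which makes it the carbonyl carbon of an acetyl group.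

Now, which bonds change? You can read four off the two drawings. C7-C6 forms, a new carbon-carbon bond between the ring carbon C7 and the carbonyl carbon C6. C3-C7 breaks, and that opens the three-membered ring. C6-O8 breaks, which parts the acetyl group from its ester oxygen. C3-O8 rises to a double bond. At the saddle point, C3, O8, C6 and C7 make up a ring of four atoms. What is new in the product? C3 is now the carbonyl carbon of an amide, with O8 as its doubly bonded oxygen, and C7 bears the acetyl group, whose C6 is now a ketone carbon.

In this class one molecule passes through the saddle point; level, geometries and harmonic frequencies: B3LYP-D3(BJ)/def2-SVP; an ideal gas, 298.15 K, 1 atm; barriers count from the minimum at the reactant end of the path. To the electronic barrier are added the changes in zero-point energy and thermal enthalpy and the entropy term, which is minus the temperature times the change in entropy. For this step the calculation gives 63.5 kcal/mol in electronic energy and 61.8 kcal/mol in free energy: its correction is -1.7 kcal/mol. 101 steps of the class are counted: their median correction is -2.6 kcal/mol, and four of five run from -4.7 kcal/mol to -1.3 kcal/mol; this step's correction lies inside that range. Taking 2.6 kcal/mol off the electronic barrier of each of these steps gave the one in free energy to within 2.1 kcal/mol in at least four cases in five: the margin to keep. Checked on this step itself: 60.9 kcal/mol from the rule, 61.8 kcal/mol from the calculation, a distance of 0.9 kcal/mol, inside the margin.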